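`C[C:9](N[C:3]1([OH:1])N[C:6]1(C)C)=[O:2]`

An acetyl group on a nitrogen and a hydroxyl group on the neighbouring ring carbon C3 mark the reactant of this step: `C[C:9](N[C:3]1([OH:1])N[C:6]1(C)C)=[O:2]>>C[C:9]1([OH:2])N[C:3](=[O:1])N[C:6]1(C)C`. What changes in this step is this: a carbon-carbon bond forms, a hydrogen-oxygen bond forms, a carbon-carbon bond breaks, a hydrogen-oxygen bond breaks, a carbon-oxygen single bond becomes a double bond and a carbon-oxygen double bond becomes a single bond; the class of this step holds steps that start from one molecule, taken from two public data sets and computed anew, that share one pattern of such changes with it. The sorting looks at the changing bonds and at which of them share an atom, at nothing beyond in the molecule; the members hold up to 10 non-hydrogen atoms. The reactant is built on an aziridine: C3, C6 and a ring nitrogen bearing one hydrogen form a three-membered ring. Besides its two ring bonds, C3 carries the hydroxyl oxygen O1 with its hydrogen H1 and the nitrogen of an acetamide group. That amide nitrogen bears one hydrogen and links C3 to the carbonyl carbon C9, which holds a methyl group and the carbonyl oxygen O2. C6 carries two methyl groups and no hydrogen. In the drawing, C9 and C6 are joined only through the amide nitrogen and C3. The ring bond C6-C3 breaks and a new bond C9-C6 forms. H1 passes from O1 to O2: O1-H1 breaks and O2-H1 forms in the same step. C3-O1 rises to a double bond, and C9-O2 drops to a single bond. At the saddle point the reacting atoms form a ring of six atoms, running through C9, O2, H1, O1, C3 and C6. New in the product is a five-membered ring of C3, both nitrogens, C6 and C9, a cyclic urea: C3 now bears the carbonyl oxygen O1 between the two nitrogens, and C9 bears the hydroxyl group O2-H1 beside its methyl group. Barriers from the minimum at the reactant end of the path, in electronic energy, in the gas phase, on geometries optimised at B3LYP-D3(BJ)/def2-SVP. 57.7 kcal/mol at B3LYP/def2-SVP, 55.4 kcal/mol at B3LYP-D3(BJ)/def2-SVP: this step's barrier moves by -2.3 kcal/mol between the two. The 178 steps of its class computed alike show -0.9 kcal/mol in the median for that change, eight of ten between -1.9 kcal/mol and 0.0 kcal/mol: this step lies under the lower end of that span. The class's median move, -0.9 kcal/mol, is smaller than the allowance, so it is the allowance that counts; the barrier at B3LYP-D3(BJ)/def2-SVP of a next step computed alike is estimated by its barrier at B3LYP/def2-SVP with the class's median added, give or take 1.0 kcal/mol: it held in eight of ten or more of these steps. This step's own barriers, 57.7 kcal/mol at B3LYP/def2-SVP and 55.4 kcal/mol at B3LYP-D3(BJ)/def2-SVP, differ by 2.3 kcal/mol; the class's median added gives a sum of 56.8 kcal/mol, 1.4 kcal/mol away: outside the allowance. This step belongs to the 178 steps counted.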